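How high is the climb from this open chain to its ring?

I start from the drawing: `C/[N:8]=[CH:4]/[CH-:5][N+:2]#[C:3]c1ccncc1>>C[n:8]1[cH:4][cH:5][n:2][c:3]1-c1ccncc1`.

The step drawn here, read from left to right, is a ring closure of a C-imidoyl nitrile ylide to an imidazole.

I read the chain atom by atom. A methyl group sits on N8. N8 is double-bonded to C4. C4 is joined to C5, and C5 bears the formal negative charge. C5 is joined to N2, and N2 bears the formal positive charge. N2 is triple-bonded to C3, and C3 carries the pyridine ring.

Now the other side. The product ring, as drawn, has five atoms. It runs N8, C4, C5, N2, C3 and back to N8. The methyl group stays on N8 and the pyridine ring stays on C3. So one bond forms: C3-N8 closes the ring. The rest is reorganisation. C4-N8 drops to a single bond. C5-C4 gains double-bond character. C3-N2 is triple in the reactant as drawn and sits inside the ring in the product.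

I write down what is open. How long is the new bond at the saddle point? How far have the three chain bonds moved by then? Does C3 lose electrons as N8 reaches for it? I take these in turn.

Distance is my plainest measure. The two ring-closing atoms stand at a C3-N8 distance of 2.65 Å at the transition state. They finish with a C3-N8 distance of 1.38 Å at the product end of the path.

Next I want bond orders, and I fix my terms. Charges are IAO charges and bond orders are Wiberg bond orders in the IAO basis, at B3LYP-D3(BJ)/def2-SVP. The new bond shows a C3-N8 bond order of 0.15 at the transition state, and C3-N8 has covered 7% of the way to its product bond order. The three chain bonds stand at a C5-C4 bond order of 1.20, a C3-N2 bond order of 2.16 and a C4-N8 bond order of 1.73. I can now place the structure on the path. The saddle point is early.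

What happens to the electrons at the two ends of the new bond? I take the charges in pairs. The calculation starts with a charge of 0.08 e on C3 at the reactant end of the path and a charge of -0.31 e on N8. Next come a charge of 0.18 e on C3 at the transition state and a charge of -0.33 e on N8.

Now I turn to the energy. Unless something else is named, an energy here is an electronic energy at ωB97M-V/def2-TZVP on geometries from B3LYP-D3(BJ)/def2-SVP in the gas phase and a barrier is counted from the minimum at the reactant end of the path. The calculation gives a barrier of 2.0 kcal/mol in electronic energy above the minimum at the reactant end of the path at ωB97M-V/def2-TZVP//B3LYP-D3(BJ)/def2-SVP in the gas phase.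

Where does the step end? It ends with a -66.6 kcal/mol reaction energy in electronic energy between the minima at the two ends of the path at ωB97M-V/def2-TZVP//B3LYP-D3(BJ)/def2-SVP in the gas phase.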